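In `N#CC[N:7]=[N+:5]=[N-:8].COC[C:4]#[CH:3]>>COC[c:4]1[n:8][n:5][n:7](CC#N)[cH:3]1`, the bonds that have to be made are N7-C3 and N8-C4, each joining an end of the azide chain to an end of the alkyne. The step drawn here, read from left to right, is a 1,3-dipolar cycloaddition of an azide to an alkyne. The azide `N#CC[N:7]=[N+:5]=[N-:8]` is azidoacetonitrile, with a chain of three nitrogen atoms, N7, N5 and N8. N7 carries a methylene carbon, and that carbon carries the cyano group. N5, the central atom, bears the formal positive charge, and the terminal atom N8 bears the formal negative charge; N5-N8 is drawn as a double bond. The alkyne `COC[C:4]#[CH:3]` is methyl propargyl ether. C3 is its terminal carbon and carries the one alkyne hydrogen, whereas C4 is the internal carbon and carries a methylene carbon bonded to the oxygen of a methoxy group. C3-C4 is the triple bond of this molecule. The cyano group and the methoxy group stand outside the reacting atoms, each separated from them by one methylene carbon. In the pairing as drawn, N7, with its cyanomethyl group, is joined to C3, with its hydrogen, and N8, with no substituent, is joined to C4, with its methoxymethyl group. New in `COC[c:4]1[cH:3][n:7](CC#N)[n:5][n:8]1` is a five-membered triazole ring of N7, N5, N8, C4 and C3, closed by the two new bonds, with C3-C4 and N5-N8 now among its ring bonds. The formal charges of the azide are gone from this neutral ring, and N5 and N8 bear no substituent. The geometries come from B3LYP-D3(BJ)/def2-SVP; the barriers, electronic energies in the gas phase, count from the separated molecules. This step's barrier reads 20.5 kcal/mol at M06-2X/def2-TZVP and 17.8 kcal/mol at ωB97M-V/def2-TZVP, a move by -2.7 kcal/mol. In its class, 125 steps computed alike, the same change comes to -2.7 kcal/mol in the median and to between -3.2 kcal/mol and -2.3 kcal/mol in eight of ten: this step lies inside that span. For a next step of this class computed alike: add the class's median to the barrier at M06-2X/def2-TZVP and allow for 0.5 kcal/mol: so near the sum came to the barrier at ωB97M-V/def2-TZVP in eight of ten or more of these steps. For this step too the sum came within the allowance: 17.8 kcal/mol, 0.0 kcal/mol from its barrier at ωB97M-V/def2-TZVP.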